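Start at the reactant end of the path, where no bond has started to change and the molecule is still an open chain: `C=C[C+](/C=C/C(F)(F)F)OC`. Its backbone is five carbons long, and the positive charge is drawn on the middle carbon, which also carries the methoxy group. With labels on the reacting atoms, the step is drawn as `CO[C+]([CH:3]=[CH2:7])/[CH:6]=[CH:9]/C(F)(F)F>>COC1=[CH:6][C@H:9](C(F)(F)F)[CH2:7][CH+:3]1`. As drawn, from left to right, this step is a 4 pi electrocyclic ring closure of a pentadienyl cation.

Walk along the chain from the charged carbon outward. On one side sits a vinyl arm: C3 is joined to the charged carbon and carries one hydrogen, and C7 is the methylene end, with two hydrogens and no other group on it. On the other side sits a second arm: C6 is joined to the charged carbon and carries one hydrogen, and C9, at the outer tip, carries one hydrogen and the trifluoromethyl group. The double bond between C6 and C9 is drawn trans, with the trifluoromethyl group and the charged carbon on opposite sides of it. The two tips of the chain are therefore different: C7 bears hydrogens alone, while C9 bears the trifluoromethyl group directly. The methoxy group stands on neither tip. It sits next to C3 and C6, two bonds from C7 and two bonds from C9.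

What has to happen can be read from the two drawings. C7-C9 forms, and it is the one new bond of the step. It joins the two tips of the chain, so a ring closes. C7-C3 drops to a single bond, and C6-C9 drops to a single bond. Nothing is broken outright: every connection of the reactant is still there in the product, and the methoxy and trifluoromethyl groups stay as they are.

The product is `COC1=[CH:6][C@H:9](C(F)(F)F)[CH2:7][CH+:3]1`, a ring of five carbons. The methoxy-bearing carbon is now a ring member, and the double bond drawn in the ring starts from it. The positive charge is drawn on C3, a neighbour of the methoxy-bearing carbon. C7 stands in the ring as a methylene between C3 and C9. C9 is now a stereocentre, drawn with one defined configuration, and it holds its hydrogen and the trifluoromethyl group.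

Counted from the minimum at the reactant end of the path, the energies are electronic, at B3LYP-D3(BJ)/def2-SVP in the gas phase; how far a bond has come is measured by the share made of its change in Wiberg bond order from end to end of the path. The barrier comes to 20.2 kcal/mol, the reaction energy to -2.4 kcal/mol. The saddle point in numbers: C7-C9 2.09 Å (bond order 0.44). There the forming bond has come 43% of its way; in its class, 180 steps computed alike, the median is 29% and eight of ten lie between 21% and 43%: this step lies at the upper edge of that span, within a point of its end. Up to a reaction energy of -21.1 kcal/mol, their median, these steps make up the more downhill half, with saddle points at a median of 25%; the other half at 38%: in this class the bonds have come less far at the saddle points of the more downhill steps; this step is of the less downhill half. Three classes computed alike, in the order of their median reaction energies, each with that median and with the median of how far the bonds have come at its saddle points: 78 steps of the kind a Diels-Alder reaction with an alkyne as the dienophile: -54.9 kcal/mol, 29%; this step's own class, 180 steps: -21.1 kcal/mol, 29%; 73 steps of the kind a selenoxide syn elimination: -6.7 kcal/mol, 46%. A next step of this step's class has 14 points to allow for around the class's median: eight of ten or more of its steps keep within that; less far the more downhill that next step is.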